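Where along the path does the top of the barrier lie in this step, and how high is it?

Let us begin at the reactant end of the path and read the two molecules as drawn. On one side stands `O=C1CC[N+:4](=[CH2:7])[N-:8]1`: a five-membered ring with a carbonyl group and two adjacent nitrogen atoms. N4 carries the positive charge and a double bond to the methylene carbon C7, and its neighbour N8 carries the negative charge and is joined to the carbonyl carbon. Its partner is `COC[C:3](C)=[CH2:2]`: an alkene whose end carbon C2 is a methylene carbon and whose other alkene carbon, C3, bears a methyl group and a methoxymethyl group.

Now set the product beside them: `COC[C@:3]1(C)[N:8]2C(=O)CC[N:4]2[CH2:7][CH2:2]1`. Reading it against the two reactants, C7 is bonded to C2 and N8 is bonded to C3, so two bonds form, C7-C2 and N8-C3. C7-N4 drops to a single bond, and so does C2-C3. The charges on N4 and N8 are gone from the product as drawn. C3 is now joined to N8, C2, the methyl group and the methoxymethyl group, four different neighbours. The nitrogen-nitrogen bond stands on both sides, and so do the carbonyl group, the methyl group and the methoxymethyl group. As drawn, the product holds two five-membered rings that share the nitrogen-nitrogen bond. C7 and N8 on the ring molecule, C2 and C3 on the alkene, are the atoms to watch.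

As drawn, from left to right, this step is a 1,3-dipolar cycloaddition of an azomethine imine to an alkene. The path followed here is the exo one. The path runs in one stage.

To follow the path we need a convention for the energies and one for the bonds. The setting, unless another is named: electronic energy, B3LYP-D3(BJ)/def2-SVP, the gas phase, with a barrier measured from the complex of the two partners. By bond order is meant the Wiberg bond order in the IAO basis.

Now fix your eye on C7 and C2, then on N8 and C3: once 26% of the stretch of the path in which the bonds change lies behind, the electronic energy at B3LYP-D3(BJ)/def2-SVP in the gas phase has come to 9.5 kcal/mol above the complex of the two partners; C7-C2 measures 2.30 Å (bond order 0.24), N8-C3 measures 2.51 Å (0.13).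

Where does the transition state lie? The transition state lies at 38% of the stretch of the path in which the bonds change. How high does it stand? The calculation gives a barrier of 11.1 kcal/mol at B3LYP-D3(BJ)/def2-SVP in the gas phase, in electronic energy, above the complex of the two partners. Beside it stands a barrier of 15.1 kcal/mol at ωB97M-V/def2-TZVP//B3LYP-D3(BJ)/def2-SVP in the gas phase, in electronic energy, above the complex of the two partners.

How far have the two forming bonds come at that point? At the transition state the two forming bonds stand, on average, at 33% of their change in bond order; under 40% counts as early and over 60% as late, so it is early; the per cent of the stretch measures something else, the place on the way.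

Keep your eye on C7-C2 and N8-C3: once 76% of the stretch of the path in which the bonds change lies behind, the electronic energy at B3LYP-D3(BJ)/def2-SVP in the gas phase has come to 7.9 kcal/mol below the complex of the two partners; C7-C2 measures 1.58 Å (bond order 0.94), N8-C3 measures 1.98 Å (0.61). At 76% of that stretch the path is not yet at its end: the energy there lies 22.6 kcal/mol above the minimum at the product end of the path. The step as computed has a reaction energy of -30.5 kcal/mol at B3LYP-D3(BJ)/def2-SVP in the gas phase, in electronic energy, between the minima at the two ends of the path.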